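On seeing `C1COC([C:1]([S:7][CH2:9][CH:2]=[CH2:3])=[CH2:6])O1` beside `C1COC([C:1](=[S:7])[CH2:6][CH2:3][CH:2]=[CH2:9])O1`, the forecaster thought of an allyl group passing from sulfur to carbon in a single pericyclic shift. What can be read off the drawings without any opinion? C9, C2 and C3 make up the allyl unit. S7, C1 and C6 make up the other unit, and C1 carries a dioxolane ring of five atoms. S7-C9 breaks and C6-C3 forms. C1-S7 rises to a double bond and so does C9-C2. C6-C1 drops to a single bond, and C2-C3 does the same. The reacting atoms form a ring of six at the transition state, and its shape is a boat.

What did the forecaster make of this? The forecaster reasoned that a long and weak bond from carbon to sulfur would be cheap to break. It reasoned that the thiocarbonyl product would not be strongly stabilised. The dioxolane group was expected to have only a small effect on the barrier. The forecaster argued that a boat would lose some overlap between the two units compared with a chair, and that the barrier should therefore lie above that of a chair. On the geometry, the forecaster thought that the heavy sulfur atom would govern the picture. The breaking bond to sulfur was expected to be the longer of the two partial bonds at the saddle point. The transition state as a whole was expected to be central.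

What has to be known before anything else? Whether there is a genuine saddle point and how the path through it looks. The optimised structure has a single imaginary frequency of 383i cm-1, and the path runs in one stage.

How long is the new carbon-carbon contact there? The calculation finds C6-C3 at 2.19 Å at the transition state, on its way to C6-C3 at 1.55 Å at the product end of the path. On that distance, the blind forecast of 2.30 Å for C6-C3 at the transition state came out 0.11 Å too long, which counts as a hit.

And the bond to sulfur? It starts as S7-C9 at 1.85 Å at the reactant end of the path, and the saddle point shows S7-C9 at 2.42 Å at the transition state. The forecast of 2.50 Å for S7-C9 came out 0.08 Å too long, which counts as a hit.

Lengths alone do not say how much bonding remains, which calls for bond orders, and these need a definition: the charges are IAO charges and the bond orders are of Wiberg's kind, in the IAO basis, at B3LYP-D3(BJ)/def2-SVP. The saddle point has C6-C3 with a bond order of 0.39 at the transition state and S7-C9 with a bond order of 0.41. How far along is each? In the computed bond orders, C6-C3 has covered 40% of the way to its product bond order, while S7-C9 has covered 58% of the way to its product bond order. For the pair, the two forming and breaking bonds have made 49% of their change in bond order on average. As to where the saddle point lies between the two ends, the blind forecast that the transition state would be central holds: this is a central transition state.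

What remains is the height of the climb, and a height needs a convention: energies are given in enthalpy at ωB97M-V/def2-TZVP//B3LYP-D3(BJ)/def2-SVP in the gas phase, unless something else is named, and a barrier is counted from the minimum at the reactant end of the path. The two ends of the path are separated by a reaction energy of -2.4 kcal/mol in enthalpy between the minima at the two ends of the path at ωB97M-V/def2-TZVP//B3LYP-D3(BJ)/def2-SVP in the gas phase. For the climb itself the computation yields a barrier of 29.0 kcal/mol in enthalpy above the minimum at the reactant end of the path at ωB97M-V/def2-TZVP//B3LYP-D3(BJ)/def2-SVP in the gas phase. Against this number, the blind forecast of 31.0 kcal/mol for the barrier in enthalpy above the minimum at the reactant end of the path at ωB97M-V/def2-TZVP//B3LYP-D3(BJ)/def2-SVP in the gas phase came out 2.0 kcal/mol too high, which counts as a hit.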